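Which bonds change in this three-membered ring compound, and what does the barrier of the step come to?

The drawing tells you which groups sit at the reacting atoms: `C[C-:8]1N[N@H+:4]1[CH2:2]C>>C[C:8]1([CH2:2]C)N[NH:4]1`. The bonds that change in this step: a carbon-carbon bond forms and a carbon-nitrogen bond breaks; the members of its class, steps that start from one molecule, drawn from a public data set and recomputed here, share this pattern. The class takes in which changing bonds share an atom and leaves out all else in a structure; in size the members go up to 10 non-hydrogen atoms.

Take the reactant atom by atom. It is one molecule built on a three-membered ring of one carbon and two nitrogens. The ring carbon C8 carries a methyl group and a formal negative charge, and it bears no hydrogen. Its neighbour in the ring, N4, carries a hydrogen, a formal positive charge and an ethyl group, attached through the methylene carbon C2. The third ring atom is an unlabelled nitrogen with one hydrogen, bonded to both C8 and N4. The two formal charges stand on adjacent ring atoms, and the molecule as a whole is neutral. C8 and C2 are both bonded to N4 in the reactant, and C2 is the atom shared by the two changing bonds. C8-C2 forms and C2-N4 breaks. In the product C8 is an uncharged carbon bearing both the methyl and the ethyl group, and N4 is an uncharged nitrogen with its one hydrogen.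

Measured from the minimum at the reactant end of the path, the two barriers share one level, B3LYP-D3(BJ)/def2-SVP in the gas phase, which also gave geometries and harmonic frequencies; in this class one molecule passes through the saddle point. The zero-point energy is the vibrational energy left at absolute zero; the saddle point's share less the starting point's is added to the electronic barrier. This step's barrier: 56.6 kcal/mol in electronic energy, 53.8 kcal/mol with zero-point energy; the correction is -2.8 kcal/mol. 135 of this class's steps give a median correction of -1.7 kcal/mol; their middle four fifths span -2.8 kcal/mol to -1.0 kcal/mol; the step told here lies at the lower end of that range. To estimate a further step of this class, take 1.7 kcal/mol off its electronic barrier and expect to be within 1.1 kcal/mol, as for at least four in five counted steps. On this step the rule predicts 54.9 kcal/mol, the calculation finds 53.8 kcal/mol, 1.1 kcal/mol away, inside the margin.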